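At the reactant end of the path no bond has started to change, and the two molecules are still those on the left of the drawn reaction, `O=[C:4]=[CH2:6].CCC=[C:9]=[O:5]>>CC/C=[C:9]1/[CH2:6][C:4](=O)[O:5]1`. As drawn, from left to right, this step is a [2+2] cycloaddition of two ketenes to a 4-alkylidene beta-lactone (the diketene type). One partner, `O=[C:4]=[CH2:6]`, is the unsubstituted ketene: its central carbon, C4, is doubly bonded to an unlabelled oxygen and to C6, and C6 is a methylene end that carries two hydrogens and no other group. The other partner, `CCC=[C:9]=[O:5]`, is a ketene as well. Its central carbon is C9, its oxygen is O5, and the remaining carbon joined to C9 bears one hydrogen and an ethyl group. Four atoms take part in the change, two from each partner: C4 and C6 from the unsubstituted ketene, C9 and O5 from the ethyl-bearing ketene.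

Two bonds form, and each runs between the partners. C6-C9 joins the methylene end of the unsubstituted ketene to the central carbon of the ethyl-bearing ketene. C4-O5 joins the central carbon of the unsubstituted ketene to the oxygen of the ethyl-bearing ketene. Inside the partners, two bonds change their drawn order: C6-C4 drops to a single bond, and C9-O5 drops to a single bond.

The product, `CC/C=[C:9]1/[CH2:6][C:4](=O)[O:5]1`, holds a four-membered ring. Going round it from C9, the ring atoms are C6, then C4, then O5, and O5 closes back onto C9. Outside the ring, the rest of each ketene remains as drawn. C4 keeps its unlabelled oxygen as a carbonyl group, and it now bears C6, O5 and that oxygen. C9 keeps its double bond to the carbon with the ethyl group, and this double bond stands outside the ring as the alkylidene group of the product. C6 keeps both hydrogens and becomes the ring's methylene group, placed between C9 and C4. O5 is now bonded to two carbons, C9 and C4. Every hydrogen stays on the carbon that carried it in the reactants.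

The one substituent in the step is the ethyl group. It stands on the carbon next to C9, and none of the four labelled atoms carries it directly. C9 itself bears no hydrogen, while C6, its new neighbour, bears two.

At B3LYP-D3(BJ)/def2-SVP in the gas phase: electronic energies, counted from the complex of the two partners; a bond's progress is the share made of its change in Wiberg bond order between the path's two ends. 23.2 kcal/mol up to the saddle point, -26.3 kcal/mol from end to end of the path. The saddle point in numbers: C6-C9 1.63 Å (bond order 0.74) and C4-O5 2.41 Å (bond order 0.16). 45%: so far, on the mean, the two forming bonds have come at the saddle point; over 251 steps of the class, computed alike, the median is 33%, and the middle eight tenths run from 26% to 44%: this step lies at the upper edge of that span, within a point of its end. Halved at the median of their reaction energies, -30.8 kcal/mol, these steps show a median of 28% at the saddle points of the more downhill half and of 39% in the other half: in this class the bonds have come less far at the saddle points of the more downhill steps; this step is of the less downhill half. Beside two other classes computed alike, from the most downhill on, each with its median reaction energy and the median of how far the bonds have come at its saddle points: 67 steps of the kind an allylboration of an aldehyde: -36.4 kcal/mol, 38%; this step's own class, 251 steps: -30.8 kcal/mol, 33%; 32 steps of the kind a [2+2] cycloreversion of a cyclobutanone to a ketene and an alkene: +22.7 kcal/mol, 52%. Over the steps of this step's class the bond in C6-C9's place is the further along at the saddle point in 97 of every 100, the one in C4-O5's place in 0; in 3 the two are level or no call can be made; in this step C6-C9 is the further along. In this step's class the bonds have come within 11 points of the class's median in eight of ten or more of the steps: so much to allow for on a next step of the class; less far the more downhill that next step is.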